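`C[Si](C)(C)O[C@H:9]([O:1][CH:6]=[CH2:4])[CH:2]=[CH2:3]`

I start with the ring of six atoms in which the bonds change: O1, C9, C2, C3, C4, C6. At the saddle point these reacting atoms form that ring, and its shape is a chair.

I read the starting molecule, `C[Si](C)(C)O[C@H:9]([O:1][CH:6]=[CH2:4])[CH:2]=[CH2:3]`. C9 carries the silyloxy group, the vinyl group made of C2 and C3, and O1. O1 in turn carries the other vinyl group, C6 and C4. The two methylene ends, C3 and C4, are not bonded to each other.

I read the product, `C[Si](C)(C)O/[CH:9]=[CH:2]/[CH2:3][CH2:4][CH:6]=[O:1]`. Here C3 and C4 are joined. O1 has left C9 and now sits on C6 alone, as an aldehyde oxygen.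

So I commit to the changes. C4-C3 forms. O1-C9 breaks. C6-O1 rises to a double bond. C9-C2 rises to a double bond. C4-C6 drops to a single bond. C2-C3 drops to a single bond. One bond forms, one breaks, four change their order. The trimethylsilyl group stays on its oxygen throughout.

The saddle point and the minima on both sides were optimised at B3LYP-D3(BJ)/def2-SVP. The other three levels are single points on those geometries.

Now my questions. How high is the barrier? By how much does the number differ when another level evaluates the same geometries? And what happens to the reaction energy?

Before any energy I fix the convention: what follows is electronic energy at B3LYP-D3(BJ)/def2-SVP in the gas phase wherever nothing else is named, with each barrier counted from the reactant at its lowest located minimum.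

I take the shifts before the barriers, one level at a time. Going from B3LYP-D3(BJ)/def2-SVP to PBE0-D3(BJ)/def2-TZVP//B3LYP-D3(BJ)/def2-SVP, in electronic energy in the gas phase, raises the barrier, counted from the reactant at its lowest located minimum, by 2.6 kcal/mol. Next level: going from B3LYP-D3(BJ)/def2-SVP to ωB97X-D/def2-SVP//B3LYP-D3(BJ)/def2-SVP, in electronic energy in the gas phase, raises the barrier, counted from the reactant at its lowest located minimum, by 7.3 kcal/mol. Then the same name with the other basis set: going from B3LYP-D3(BJ)/def2-SVP to ωB97X-D/def2-TZVP//B3LYP-D3(BJ)/def2-SVP, in electronic energy in the gas phase, raises the barrier, counted from the reactant at its lowest located minimum, by 6.5 kcal/mol.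

Now the barriers themselves, in that same order. In the calculation, on the geometries optimised at B3LYP-D3(BJ)/def2-SVP, the saddle point's and those of the minima on both sides, the barrier in electronic energy above the reactant at its lowest located minimum in the gas phase comes to 21.2 kcal/mol at B3LYP-D3(BJ)/def2-SVP, 23.7 kcal/mol at PBE0-D3(BJ)/def2-TZVP, 28.5 kcal/mol at ωB97X-D/def2-SVP and 27.7 kcal/mol at ωB97X-D/def2-TZVP.

That leaves the reaction energy, aldehyde against vinyl ether. At the geometry's own level I find a -16.2 kcal/mol reaction energy in electronic energy between the separate, relaxed molecules of the two sides at B3LYP-D3(BJ)/def2-SVP in the gas phase. The next entry is a -17.0 kcal/mol reaction energy in electronic energy between the separate, relaxed molecules of the two sides at PBE0-D3(BJ)/def2-TZVP//B3LYP-D3(BJ)/def2-SVP in the gas phase. After that comes a -17.3 kcal/mol reaction energy in electronic energy between the separate, relaxed molecules of the two sides at ωB97X-D/def2-SVP//B3LYP-D3(BJ)/def2-SVP in the gas phase. The final single point yields a -17.0 kcal/mol reaction energy in electronic energy between the separate, relaxed molecules of the two sides at ωB97X-D/def2-TZVP//B3LYP-D3(BJ)/def2-SVP in the gas phase.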